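The bonds to be made and broken can be read from the reaction as drawn, `C[N+:8](=[CH2:5])[CH-:9]/[CH:6]=[C:1](/c1ccccn1)[CH3:4]>>C[N:8]([CH3:5])/[CH:9]=[CH:6]\[C:1](c1ccccn1)=[CH2:4]`: H4-C5 forms and H4-C4 breaks. The step drawn here, read from left to right, is a [1,6] shift of hydrogen from a methyl group, cis to the dipole on the far carbon of the vinyl group, to the methylene end of a vinyl azomethine ylide, giving an N-methyl-1-aminodiene. C4 is the methyl carbon on C1, which also bears a pyridine ring, and C5 is the methylene carbon on N8. The chain C4, C1, C6, C9, N8, C5 links the carbon that gives up H4 to the carbon that takes it. In the reactant, N8 carries a positive formal charge and C9 a negative one, while the product as drawn carries no formal charges. In the same step, C4-C1 and C6-C9 each rise to a double bond, and C1-C6 and N8-C5 each drop to a single bond.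

How high is the barrier to this shift? What happens to that figure when the kind of energy changes, and when the count starts from a different minimum? Unless something else is named, barriers are counted from the reactant at its lowest located minimum and given in electronic energy, in the gas phase, at ωB97M-V/def2-TZVP//B3LYP-D3(BJ)/def2-SVP. On this footing, the step faces a barrier of 9.0 kcal/mol at ωB97M-V/def2-TZVP//B3LYP-D3(BJ)/def2-SVP in the gas phase, in electronic energy, above the reactant at its lowest located minimum. With zero-point energy included, the step has a barrier of 6.9 kcal/mol at ωB97M-V/def2-TZVP//B3LYP-D3(BJ)/def2-SVP in the gas phase, in electronic energy with zero-point energy, above the reactant at its lowest located minimum. The enthalpy comes next, with a barrier of 6.1 kcal/mol at ωB97M-V/def2-TZVP//B3LYP-D3(BJ)/def2-SVP in the gas phase, in enthalpy, above the reactant at its lowest located minimum.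

The free energy of activation is the difference in Gibbs free energy between the transition state and the reactant, the quantity that enters the rate constant of transition-state theory. For this shift the calculation has a barrier of 7.9 kcal/mol at ωB97M-V/def2-TZVP//B3LYP-D3(BJ)/def2-SVP in the gas phase, in free energy (harmonic, 1 atm), above the reactant at its lowest located minimum. The treatment of the low vibrational modes is the next variable, and with it comes a barrier of 7.7 kcal/mol at ωB97M-V/def2-TZVP//B3LYP-D3(BJ)/def2-SVP in the gas phase, in free energy (low modes after Grimme, 1 atm), above the reactant at its lowest located minimum. The standard state is the final variable, which brings a barrier of 7.7 kcal/mol at ωB97M-V/def2-TZVP//B3LYP-D3(BJ)/def2-SVP in the gas phase, in free energy (low modes after Grimme, 1 M), above the reactant at its lowest located minimum, and for the harmonic modes a barrier of 7.9 kcal/mol at ωB97M-V/def2-TZVP//B3LYP-D3(BJ)/def2-SVP in the gas phase, in free energy (harmonic, 1 M), above the reactant at its lowest located minimum.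

From where is the count made? Every barrier so far starts from the reactant at its lowest located minimum. The minimum at the reactant end of the path is a starting point of its own, and from it the same saddle point presents a barrier of 6.0 kcal/mol at ωB97M-V/def2-TZVP//B3LYP-D3(BJ)/def2-SVP in the gas phase, in electronic energy, above the minimum at the reactant end of the path.

Where does the step lead? The shift has a reaction energy of -18.8 kcal/mol at B3LYP-D3(BJ)/def2-SVP in the gas phase, in electronic energy, between the minima at the two ends of the path. The step has a reaction energy of -24.2 kcal/mol at ωB97M-V/def2-TZVP//B3LYP-D3(BJ)/def2-SVP in the gas phase, in electronic energy, between the minima at the two ends of the path.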